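`C[N:7]1[C:6](=[O:8])[C:4](=O)[CH:2]=[C:5]1C(F)(F)F`

Bonds to track by label: N7-C6, C6-C4, N7-C5, C6-O8, C4-C2 and C2-C5, all in `C[N:7]1[C:6](=[O:8])[C:4](=O)[CH:2]=[C:5]1C(F)(F)F>>C/[N:7]=[C:5](\C(F)(F)F)[CH:2]=[C:4]=O.[C-:6]#[O+:8]`. The step drawn here, read from left to right, is a loss of carbon monoxide from a pyrrole-2,3-dione to an imidoylketene.

Start with the reactant. It is a five-membered ring of N7, C6, C4, C2 and C5, so one nitrogen and four carbons. N7 has three single bonds: to C6, to C5 and to a methyl group. C6 is a carbonyl carbon, double-bonded to O8, and its two other bonds run to N7 and C4. C4 is a second carbonyl carbon, right next to C6, and its oxygen carries no label. C2 bears the one ring hydrogen and is double-bonded to C5. C5 bears the trifluoromethyl group and is bonded to N7.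

Two bonds break, N7-C6 and C6-C4, and these are the two ring bonds that hold C6. No bond forms between atoms that were apart in the reactant. C6 and O8 leave as carbon monoxide: the C6-O8 double bond of the drawing becomes a triple bond, with a formal negative charge on C6 and a formal positive charge on O8. The ring is gone, and an open chain remains. N7-C5 rises to a double bond, and N7 keeps its methyl group. C2-C5 drops to a single bond, and C5 keeps the trifluoromethyl group. C4-C2 rises to a double bond, so C4 has two double bonds, one to C2 and one to its oxygen, and C2 keeps its hydrogen.

B3LYP-D3(BJ)/def2-SVP, gas phase, for energies, geometries and harmonic frequencies alike; in this class one molecule passes through the saddle point, and both barriers count from the reactant at its lowest located minimum. The energy that vibrations keep at absolute zero, the zero-point energy, differs between starting point and saddle point: that difference is added. A correction of -3.4 kcal/mol leads from 43.2 kcal/mol in electronic energy to 39.8 kcal/mol with zero-point energy. In the 176 reactions counted for this class the median correction is -3.5 kcal/mol, four in five from -3.7 kcal/mol to -3.2 kcal/mol. For a further reaction of the class: its electronic barrier less 3.5 kcal/mol, margin 0.3 kcal/mol: enough in at least four of five counted reactions. 43.2 kcal/mol less 3.5 kcal/mol leaves 39.7 kcal/mol; computed: 39.8 kcal/mol; the gap, 0.1 kcal/mol, lies inside the margin.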